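Question: how high is the barrier for oxygen transfer from `CC(=O)OO` to `CSC`, and what does its transition state look like?

The forecaster could see the drawn structures, the list of bonds that change, the level and the medium; no calculated number was in view. The drawing of the reaction is `C[S:8]C.C[C:2](=[O:6])[O:7][OH:4]>>C[S:8](C)=[O:4].C[C:2]([OH:6])=[O:7]`. To name the two molecules, partner A is `C[S:8]C`, which bears S8, and partner B is `C[C:2](=[O:6])[O:7][OH:4]`, which bears C2, O4, H4, O6 and O7. Read off the structures, S8-O4 forms and O4-O7 breaks, while O4-H4 breaks and H4-O6 forms, which carries the hydrogen atom H4 from O4 to O6. The products are `CS(C)=O` and `CC(=O)O`.

The forecaster reasoned that the lone pair on S8 attacks O4 as a soft and polarizable nucleophile. It reasoned that the acyl group pulls density away from O4 through O7, so that O4 should be electrophilic. The two methyl groups on sulfur were expected to help the attack and to leave the approach open. The forecaster judged the reaction to be strongly exothermic, since it thought that a weak peroxide bond is traded for a strong bond between sulfur and oxygen. From this it expected an early transition state and a low barrier. The peroxide bond should then be stretched at the saddle point but should still be short of cleavage. The forecaster pictured H4 as still sitting mostly on O4 there, and it expected the distance from H4 to O6 to be tightened only slightly from the contact already present in the peracid. The transfer of H4 would be completed after the saddle point.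

Now the calculation, beginning with geometry. The peroxide bond starts with O4-O7 at 1.43 Å at the reactant end of the path, and the optimised saddle point has O4-O7 at 1.85 Å at the transition state. On this length, the forecast of 1.85 Å for O4-O7 came out exactly right, which counts as a hit. The new bond to sulfur appears as S8-O4 at 2.11 Å. For the hydrogen atom the saddle point shows O4-H4 at 1.01 Å and H4-O6 at 1.65 Å. The forecast of 1.75 Å for H4-O6 came out 0.10 Å too long, which counts as a hit.

How far have the bonds come? A word on definitions is needed here: bond orders are Wiberg bond orders in the IAO basis and charges are IAO charges, at B3LYP-D3(BJ)/def2-SVP. By that count, O4-O7 stands at 50% of its change in bond order at the transition state, and S8-O4 stands at 40% of its change in bond order. For the two bonds of the hydrogen atom, O4-H4 stands at 7% of its change in bond order, and H4-O6 stands at 17% of its change in bond order. Over all four, the four forming and breaking bonds have made 29% of their change in bond order on average. Regarding the position of the saddle point on the path, the blind forecast that the transition state would be early holds: this is an early transition state.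

The energy remains. The convention is this: unless something else is named, an energy here is an electronic energy at PBE0-D3(BJ)/def2-SVP on geometries from B3LYP-D3(BJ)/def2-SVP in the gas phase, and a barrier is counted from the separated molecules. The reaction itself comes with a -30.5 kcal/mol reaction energy in electronic energy between the separate, relaxed molecules of the two sides at PBE0-D3(BJ)/def2-SVP//B3LYP-D3(BJ)/def2-SVP in the gas phase. At the level of the geometries the climb is a barrier of 4.8 kcal/mol in electronic energy above the separated molecules at B3LYP-D3(BJ)/def2-SVP in the gas phase. That climb can be taken apart: the 0.6 kcal/mol of electronic energy to distort partner A, the 27.9 kcal/mol of electronic energy to distort partner B and the electronic interaction energy of -23.7 kcal/mol between them add up to the barrier of 4.8 kcal/mol in electronic energy above the separated molecules at B3LYP-D3(BJ)/def2-SVP in the gas phase. The single-point energies yield a barrier of 8.3 kcal/mol in electronic energy above the separated molecules at PBE0-D3(BJ)/def2-SVP//B3LYP-D3(BJ)/def2-SVP in the gas phase. Against this number, the blind forecast of 12.0 kcal/mol for the barrier in electronic energy above the separated molecules at PBE0-D3(BJ)/def2-SVP//B3LYP-D3(BJ)/def2-SVP in the gas phase came out 3.7 kcal/mol too high. A basis as small as def2-SVP describes oxidised sulfur poorly. For steps of this kind the more reliable ωB97M-V/def2-TZVP puts the reaction energy about 12 kcal/mol lower than PBE0-D3(BJ)/def2-SVP does, which would make it about -42 kcal/mol for this step.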